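`C[C@]1(Cl)C[C@@H:2]2[C:9](=O)[O:8][C@H:3]1[CH:6]=[CH:5]2>>O=[C:9]=[O:8].C[C@]1(Cl)C[CH:2]=[CH:5][CH:6]=[CH:3]1`

`CC1(C)C[C@H:2]2[C:9](=O)[O:8][C@@H:3]1[CH:6]=[CH:5]2>>O=[C:9]=[O:8].CC1(C)C[CH:2]=[CH:5][CH:6]=[CH:3]1`

Taken from left to right as drawn, each of the two reactions is a retro-Diels-Alder loss of carbon dioxide from the bicyclic adduct of a 2-pyrone and an alkene.

The single change: the ring carbon bonded to C3 carries a chlorine atom in the chloro member and a second methyl group in the methyl member, and that is the group to keep an eye on. The rest of the drawing reads the same for both members. The left-hand side is one bicyclic molecule. In it, C2 and C3 are bridged by the carbonyl carbon C9 and the ring oxygen O8, by the double bond C5-C6, and by the two-carbon unit that holds the changed group. The right-hand side is two molecules: carbon dioxide and a six-membered ring with two double bonds. C2-C9 breaks and C3-O8 breaks. C9 and O8 end up in carbon dioxide, where O8-C9 rises to a double bond. In the ring, C2-C5 rises to a double bond, C6-C3 rises to a double bond, and C5-C6 drops to a single bond. On the left, the changed group sits on the carbon next to C3, and a methylene separates that carbon from C2. On the right, it sits on the ring next to C3 again, now a double-bond carbon, with the same methylene toward C2.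

The same structures, optimised at B3LYP-D3(BJ)/def2-SVP, are used for both kinds of energy, and the harmonic frequencies come from that level; either member's reaction energy is a difference between the separate, relaxed molecules of the two sides: right-hand side less left-hand side; the four reaction energies are computed at B3LYP-D3(BJ)/def2-SVP for the gas phase; which member has the lower, that is the more negative, reaction energy is said only for differences above 1.0 kcal/mol; in the zero-point-corrected energy each molecule's electronic energy is raised by the zero-point energy of its harmonic vibrations. In electronic energy, -5.5 kcal/mol is computed as the reaction energy of the chloro member, -3.0 kcal/mol as that of the methyl member; the difference comes to 2.5 kcal/mol, and the lower value belongs to the chloro member. Taken in the zero-point-corrected energy, the reaction energy is -9.1 kcal/mol in the chloro member's case and -6.8 kcal/mol in the methyl member's; the chloro member's reaction energy is the lower of the two, by 2.3 kcal/mol. The difference, the methyl member's reaction energy less the chloro member's, is what a formal exchange would cost or give: the methyl member's reaction forwards together with the chloro member's backwards. The step from electronic energy to the zero-point-corrected energy changes the reaction energy of the chloro member by -3.6 kcal/mol and that of the methyl member by -3.8 kcal/mol: the difference goes from +2.5 kcal/mol to +2.3 kcal/mol, a change of 0.2 kcal/mol. For this class the count runs over 107 pairs, which draw on 109 reactions: a pair's difference changes by a median of 0.1 kcal/mol, against 3.7 kcal/mol for a reaction energy alone, both as sizes; in eight pairs out of ten the change is 0.2 kcal/mol or less; ranking is possible in electronic energy for 50 pairs: in the zero-point-corrected energy the ranking comes out the same in 48, opposite in none, too close to call in 2; this pair was itself counted for the class. Given a further pair from this class, no correction is applied: the difference in electronic energy is taken over in the zero-point-corrected energy, and eight times out of ten that misses by 0.2 kcal/mol or less; the lower member stays the lower in 48 of 50 pairs that can be ranked; one reaction energy alone shifts by 3.7 kcal/mol in the median, at least double the 0.1 kcal/mol of a difference; the counts compare one setting with the other and give no verdict on the harmonic treatment. Carried over unchanged, this pair's difference would be off by 0.2 kcal/mol, within the 0.2 kcal/mol allowed; the ranking is the same both times: the chloro member lies lower in electronic energy and in the zero-point-corrected energy.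

How often such an estimate holds was counted on some computed cases of the class; for further cases it may hold less often.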